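`O=C1c2ccccc2C(=O)C=C1OC(/[CH:8]=[CH:4]/C)=O.[CH:2]1C[CH:6]=[CH:5][CH:1]=1.N(C(=S)Nc1cc(cc(C(F)(F)F)c1)C(F)(F)F)C1CCCCC1`

We write the bonds to make on the board, C4-C6 and C8-C2, beneath the reaction as drawn: `O=C1c2ccccc2C(=O)C=C1OC(/[CH:8]=[CH:4]/C)=O.[CH:2]1C[CH:6]=[CH:5][CH:1]=1.N(C(=S)Nc1cc(cc(C(F)(F)F)c1)C(F)(F)F)C1CCCCC1>>C(OC1=CC(=O)c2c(C1=O)cccc2)([C@@H:8]1[C@@H:4](C)[C@H:6]2C[C@@H:2]1[CH:1]=[CH:5]2)=O.C1(CCCCC1)NC(Nc1cc(cc(c1)C(F)(F)F)C(F)(F)F)=S`. As drawn, the step is a Diels-Alder reaction of an unsaturated carbonyl compound with a thiourea beside it. No bond breaks altogether. C4-C8 drops to a single bond, C6-C5 and C1-C2 each drop to a single bond too, and C5-C1 becomes a double bond.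

Now let us look at what sits on these atoms. C4 carries a methyl group. C8 carries the ester carbonyl group, and the ester oxygen is attached to a ring that holds two ketone carbonyl groups and is fused to a benzene ring. C6 and C2 are the ends of the diene unit of the cyclopentadiene. Both are bonded to its methylene carbon, which in the product bridges C2 and C6. The aryl cyclohexyl thiourea stands on both sides of the arrow, drawn the same.

That leaves us with open questions. C4 and C8 carry different groups: do the new bonds look alike at the saddle point? How high is the barrier, and where do the products lie? The source of both energies and geometries is a neural network potential named OrbMol v2. The potential approximates ωB97M-V with def2-TZVPD. Geometries and energies both carry a correction from a small network trained on related steps at the potential's target DFT level.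

We take the distances. C8-C2 at the saddle, 2.39 Å, is longer than C4-C6, 2.05 Å. In the product we read a C4-C6 distance of 1.56 Å at the product end and a C8-C2 distance of 1.57 Å at the product end of the path.

For the bonding, GFN2-xTB gave the bond orders, of Wiberg's kind. How far has each bond changed at the transition state? For the new bonds we find a bond order of 0.42 for C4-C6 in the transition state and a bond order of 0.22 for C8-C2. In the substrate's alkene unit the calculation yields a bond order of 1.41 for C4-C8. Around the cyclopentadiene ring we find a bond order of 1.41 for C6-C5, a bond order of 1.40 for C5-C1 and a bond order of 1.51 for C1-C2.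

Now we turn to the energies. For these, the measure is gas-phase electronic energy, from the path's first minimum; at the start of the path the molecules form a single complex. How high is the climb? The calculation returns a 17.6 kcal/mol barrier. And where do the products lie? For this step we have a reaction energy of -21.9 kcal/mol, between the path's two minima, with the products still together as one complex. One arrangement and conformer of the partners was followed, and a lower one may exist. Not drawn is a hydrogen bond at all three points, from a hydrogen on nitrogen of the aryl cyclohexyl thiourea to a carbonyl oxygen (two bonds from C8). The carbonyl group on the alkene lies under the diene (endo), and the other approach is not told here.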